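How high is the barrier to turning the acetyl group on the ring nitrogen of this molecule? The answer begins with the drawing: `CC(C)CCn1c(=O)c(C2=NS(=O)(=O)C3=C(C[CH2:5][N:4]([C:6]([CH3:2])=[O:3])[CH2:1]3)N2)c(O)c2ccccc21`. A quinolinone core, with an isopentyl chain on its nitrogen and a hydroxyl group on its carbocyclic-facing edge, is joined by a carbon-carbon bond to a thiadiazine dioxide ring. That ring shares an alkene edge with an otherwise saturated nitrogen ring, and the moving part lies in this outer ring. N4 is bonded to the methylene C1, the methylene C5 and the acetyl carbon C6, while C6 carries O3 and the methyl C2. C1 leads directly to the alkene carbon bearing the sulfonyl sulfur. C5 leads through a further methylene to the alkene carbon bearing the ring amine nitrogen. The step is a rotation around the carbon-nitrogen bond in a tertiary amide. The acetyl group turns as a unit, with C6, O3 and C2 travelling together, and the quinolinone and sulfonyl groups lie several bonds away from the axis. Behind both geometries and energies stands a neural network potential named OrbMol v2. The drawing is the same at both ends of the step, and it leaves the arrangement around N4 open.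

Which methylene faces O3 at each end? How far does the axis stretch on the way up, and does N4 stay in the plane of its neighbours or fold out of it? Do the other bonds at C6 respond at the top? Before the turn C5 stands on the side of O3, and after the turn C1 does. Before the turn the dihedral angle O3-C6-N4-C5 is about 10°, at the saddle point 62°, after the turn about 180°. The dihedral angle O3-C6-N4-C1 goes from about 160° before the turn to -60° at the saddle point and to about -5° after the turn. At the saddle point both groups on N4 lean toward O3, one on each face of the carbonyl plane. C6-N4 is 1.37 Å before the turn, 1.45 Å at the saddle and 1.37 Å after the turn. The total of the bond angles around N4 goes from 355° before the turn to about 330° at the transition state and to 360° after the turn. Before the turn C6-O3 is 1.22 Å, at the saddle point 1.20 Å, after the turn 1.22 Å. C6-C2 stands at 1.50 Å at the transition state, against 1.51 Å before the turn and 1.51 Å after the turn. OrbMol v2 approximates ωB97M-V in def2-TZVPD. The energies follow along this path, from the starting minimum across the top to the final minimum. Gas-phase electronic energy is meant, measured from the first minimum, except where stated. The path crosses a saddle point 16.5 kcal/mol above the start in electronic energy and carries a barrier of 16.4 kcal/mol in free energy (298 K, one atmosphere, low modes treated after Grimme). A single starting conformer lies behind the barrier. The same profile holds a return barrier of 14.0 kcal/mol in electronic energy. Just one of the two ways over the top was calculated. The end lies 2.5 kcal/mol above the start in electronic energy. In free energy at 298 K, the end minus the start is 2.6 kcal/mol.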